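As drawn in `C[S@:5](=[O:9])[CH2:7]/[CH:4]=[CH:8]/c1cc(F)cc(F)c1>>C[S:5][O:9][C@H:8](c1cc(F)cc(F)c1)[CH:4]=[CH2:7]`, the sulfur S5 of the left-hand molecule carries a methyl group and the oxygen O9 and is bonded to the methylene carbon C7, while the alkene carbon C8 carries a phenyl ring with two fluorine atoms, both meta to C8. The step drawn here, read from left to right, is a [2,3]-sigmatropic rearrangement of an allylic sulfoxide or selenoxide (the Mislow-Evans type). The left-hand molecule is an allylic sulfoxide: S5 is double-bonded to O9 and is drawn as a stereocentre, C7 links S5 to C4, and the alkene C8-C4 is drawn with C7 and the aryl ring trans across it. The right-hand molecule is a sulfenate ester with a terminal vinyl group. Its chain runs from the methyl group through S5 and O9 to C8, and C8, drawn there as a stereocentre, carries one hydrogen, the aryl ring and the vinyl group made up of C4 and C7. The new bond C8-O9 joins the oxygen to the carbon that bears the aryl ring. The bond C7-S5 is lost, and C7 becomes the terminal methylene carbon. C4-C7 rises to a double bond. C8-C4 drops to a single bond. S5-O9 drops to a single bond, and S5 is drawn on this side with no stereo mark. The two levels differ in how the energy is computed, not in the structures: the geometries are those of B3LYP-D3(BJ)/def2-SVP; a reaction energy is the difference between the reactant and the product, each at its lowest located minimum; all energies are electronic energies in the gas phase. This step's reaction energy is -5.3 kcal/mol at B3LYP-D3(BJ)/def2-SVP and 7.3 kcal/mol at B3LYP-D3(BJ)/def2-TZVP; the shift is +12.6 kcal/mol; the reaction energy's sign turns between the two levels. For this class (139 counted steps), the shift has its median at +11.6 kcal/mol; +6.5 kcal/mol to +13.0 kcal/mol holds eight of ten; this step is among those counted and lies inside that span. On a further step of the class, add 11.6 kcal/mol to its reaction energy at B3LYP-D3(BJ)/def2-SVP to estimate the one at B3LYP-D3(BJ)/def2-TZVP; 5.1 kcal/mol is the margin, that span's farthest reach from its median; the margin is on the shift between the two levels alone, not on how accurate either level is. For this step the rule yields -5.3 kcal/mol plus 11.6 kcal/mol, that is 6.3 kcal/mol, where B3LYP-D3(BJ)/def2-TZVP gives 7.3 kcal/mol, a gap of 1.0 kcal/mol, inside the margin.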